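`CC[N+:3](=[CH2:5])[O-:8].c1coc(C[C:1]#[CH:7])n1>>CC[N:3]1[CH2:5][CH:7]=[C:1](Cc2ncco2)[O:8]1`

`CC[N+:3](=[CH2:5])[O-:8].COC(=O)OC[C:1]#[CH:7]>>CC[N:3]1[CH2:5][CH:7]=[C:1](COC(=O)OC)[O:8]1`

Read from left to right, both reactions drawn here are of one class: each is a 1,3-dipolar cycloaddition of a nitrone to an alkyne.

A single group separates the two reactions: the alkyne of the oxazol-2-yl member carries an oxazole ring, joined through the ring carbon between its nitrogen and oxygen, where the alkyne of the methoxycarbonyloxy member carries a carbonate oxygen bearing a methoxycarbonyl unit. In each case that group hangs on a methylene carbon, and this methylene is bonded to C1. The group stands one atom removed from C1 and takes no part in any bond that changes. The nitrone is the same in both members: an ethyl group on N3, a methylene end at C5, and O8 on N3, with the positive formal charge on N3 and the negative one on O8. The alkyne is terminal: C7 carries the hydrogen and C1 the substituted methylene. Two bonds form, C5-C7 and O8-C1, and no bond breaks as drawn. C5-N3 drops to a single bond, and C7-C1 drops to a double bond. Each product is a neutral five-membered ring of N3, C5, C7, C1 and O8, with the ethyl group on N3 and the double bond between C7 and C1. C1 keeps its methylene and the group on it.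

No structure is optimised anew for the other kind of energy: geometries and harmonic frequencies are those of B3LYP-D3(BJ)/def2-SVP; the level B3LYP-D3(BJ)/def2-SVP and the gas phase hold for every barrier here; at 1.0 kcal/mol or less a gap counts as too close to call; both members' barriers are counted from the separated molecules; for the free energies every molecule counts as an ideal gas at 1 atm and 298.15 K; the free energy, unlike the electronic energy, counts that two separate molecules give up free motion to reach one saddle point.

In electronic energy the barrier is 5.3 kcal/mol for the oxazol-2-yl member and 4.0 kcal/mol for the methoxycarbonyloxy member; the gap is 1.3 kcal/mol, and the lower barrier is the methoxycarbonyloxy member's.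

The barriers in free energy are 19.6 kcal/mol for the oxazol-2-yl member and 18.3 kcal/mol for the methoxycarbonyloxy member; between the two lies a gap of 1.3 kcal/mol, the methoxycarbonyloxy member being the lower.

From electronic energy to free energy the oxazol-2-yl member's barrier moves by +14.3 kcal/mol and the methoxycarbonyloxy member's by +14.3 kcal/mol; the gap, the methoxycarbonyloxy member's barrier less the oxazol-2-yl member's, stays at -1.3 kcal/mol: no move, to the tenth.

With 264 pairs of 272 reactions of this class counted, a barrier's move has a median size of 13.4 kcal/mol, a gap's move one of 0.5 kcal/mol, and eight of ten gaps move by no more than 0.9 kcal/mol; where the gap is called in electronic energy, in 181 pairs, the order holds in free energy in 162, turns in none and is too close to call in 19; this pair is one of those counted.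

Turning to a further pair of the class, the gap in free energy is estimated as the gap in electronic energy, plus or minus 0.9 kcal/mol in eight cases of ten; a barrier by itself moves by 13.4 kcal/mol in the median, at least twice as far as a gap (0.5 kcal/mol); what is counted is how the change of the kind of energy carries through a pair, not the error of the harmonic treatment.

The gap of this pair moves by 0.0 kcal/mol, which lies within the 0.9 kcal/mol of eight in ten; the methoxycarbonyloxy member has the lower barrier in electronic energy and in free energy alike: the order holds.

How often such an estimate holds was counted on some computed cases of the class; for further cases it may hold less often.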